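How high a barrier does the methyl radical face on this substrate? Let us put the step on the board: `c12ccccc1S[C@@H](CC(c1ccc(cc1)O)=N2)[c:4]1[cH:2]ccs1.[CH3:5]>>[CH3:5][C@H:2]1[C:4](SC=C1)[C@@H]1CC(c2ccc(O)cc2)=Nc2ccccc2S1`.

What happens here is an addition of a small carbon radical to a ring carbon of a five-membered aromatic ring.

We read the drawing atom by atom. C5 is the carbon of the methyl radical. C2 is a carbon of the five-membered ring and carries one hydrogen. Its neighbour C4 is bonded to the ring sulfur and to a carbon of the seven-membered ring, a carbon that carries a second sulfur. The phenol ring stands on the imine carbon of that seven-membered ring.

One new bond appears: C2-C5 forms. C4-C2 drops to a single bond, and no bond breaks. In the product, C2 carries its hydrogen and the methyl group, and C4 is drawn as a carbon radical beside the ring sulfur.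

How close does C5 come to C2 at the saddle point? And how much of the change in C4-C2 shows there?

The optimised structures have C2-C5 measuring 2.18 Å at the saddle point and C2-C5 at 1.54 Å at the path's product end. For the ring bond, we set three pictures side by side: C4-C2 at 1.36 Å at the path's reactant end, C4-C2 at 1.39 Å in the transition structure and C4-C2 at 1.51 Å at the product end.

Now the height itself. For the energies, the scale is gas-phase free energy (low modes after Grimme, 298 K, 1 atm), from the separated molecules. The neural network potential OrbMol v2 produced the structures and energies.

The methyl radical faces a barrier of 19.1 kcal/mol. And where does the step finish? It comes out with a reaction energy of -4.7 kcal/mol between the separated, relaxed molecules of the two sides. The path was followed from one starting conformer. The potential was trained to match ωB97M-V with def2-TZVPD. To match DFT on similar steps, the energy of the separated reactants was raised by four tenths of a kcal/mol.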